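I begin with the groups that flank each moving bond. Each shows a biaryl-type turn through the plane. First I look at molecule A, `[c:6]1(-[c:2]2[c:8](Cl)cc(c[cH:4]2)Cl)[c:1]2c(C(NC2=[O:5])=O)c2c([nH]c3c2cc(cc3)O)[cH:3]1`. Its bond C6-C2 joins a dichlorophenyl ring to a fused carbazole core. An imide ring is fused to that core, and its carbonyl oxygen O5 points toward the side of C1. A hydroxyl group sits on the far benzene ring of the carbazole. Around C6-C2 of molecule A, C3 bears a hydrogen, C1 belongs to a fused ring, C4 bears a hydrogen and C8 bears a chlorine. OrbMol v2 (a neural network potential) provided the energies and geometries. Then I look at molecule B, `O=C([C@@H]1C[C@@H](CCC1)NC(C)=O)Nc1[cH:9][c:15](-[c:13]2[c:16]3n(CCO[CH2:14]3)n[cH:12]2)[c:11](cn1)Cl`. Its bond C13-C15 joins a pyridine ring to a pyrazole ring, and the pyrazole is fused to a ring holding an ether oxygen. An amide on the pyridine leads out to a cyclohexane ring with an acetamido group. Next to the axis of molecule B, C11 bears a chlorine, C9 bears a hydrogen, C16 belongs to a fused ring and C12 bears a hydrogen. Last I look at molecule C, `C(F)(F)(F)[C@@H](O)CN1[C@H](CC[c:19]2c1cc[cH:23][c:17]2-[c:18]1[cH:20]ccc([c:22]1[Cl:24])Cl)c1cccc(OC(F)(F)C(F)F)c1`. Its bond C18-C17 joins a dichlorophenyl ring to the benzene ring of a tetrahydroquinoline. The ring nitrogen carries a chain with a hydroxyl group and a trifluoromethyl group. The saturated ring carries an aryl group with a fluorinated ether. Around C18-C17 of molecule C, C20 bears a hydrogen, C22 bears a chlorine, C23 bears a hydrogen and C19 belongs to a fused ring. The molecules differ in more than the groups beside the axis. How do the barriers rank? I turn each bond in my head and watch which edges meet. I start with the imide side of the carbazole. At the transition state C1 of molecule A faces C4 and C3 faces C8. At the transition state, where C1 of molecule A meets C4, O5···H4 is down to 1.79 Å. The twist about C6-C2 of molecule A is about 65° in the form it leaves, 1° in the transition structure and about 65° in the form it reaches. Now I turn the pyrazole against the pyridine. Going through the plane brings C16 of molecule B past C9 and C12 past C11. Where C16 of molecule B passes C9, the nearest approach is H14···H9 at 1.90 Å. The twist of one ring against the other of molecule B reads 6° in the transition structure, against about 35° in the form it leaves and about 40° in the form it reaches. Now I turn the dichlorophenyl ring against the tetrahydroquinoline. Going through the plane brings C22 of molecule C past C23 and C20 past C19. Where C22 of molecule C passes C23, the nearest approach is Cl24···H23 at 2.19 Å. In the form it leaves the angle between the two ring planes of molecule C is about 85°, at the saddle point 4°, in the form it reaches about 75°. Now I read the energies. The scale is gas-phase electronic energy, from the first minimum. I begin with a saddle point 16.1 kcal/mol above the start for molecule A. Each barrier comes from one starting conformer only. End minus start of molecule A comes to 0.0 kcal/mol, and the two count as level. Next I read a climb of 2.8 kcal/mol to the saddle point for molecule B. The step of molecule B ends 1.0 kcal/mol above its start. I finish with a 25.5 kcal/mol barrier for molecule C. The end minus the start of molecule C is 0.1 kcal/mol, too little to call one the lower. The potential approximates ωB97M-V with def2-TZVPD. I carry that note along with every value. Each molecule has one located saddle point here, and others may exist. Now I line up all the values. Ranked by rising barrier: molecule B, molecule A, molecule C.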